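Student: How high is the barrier when these two molecules close a ring, and what does the transition state look like?

The forecaster thought at once of a cycloaddition of a three-atom dipole across one of the two cumulated double bonds of the other molecule. Let me lay out the structures, then follow that reasoning, and then go through the calculation with you.

The reaction is `CC[C:5]#[N+:7][N-:8]C.C=[C:1]=[CH2:2]>>C=[C:1]1[C:5](CC)=[N:7][N:8](C)[CH2:2]1`. To fix the names, partner A is `CC[C:5]#[N+:7][N-:8]C`, which bears C5, N7 and N8, and partner B is `C=[C:1]=[CH2:2]`, which bears C1 and C2. As drawn, C5 carries the ethyl group and N8 carries a methyl group and the formal negative charge. C1 is the middle carbon of the three-carbon chain and C2 is one of its methylene ends. The C5-C1 bond forms and the N8-C2 bond forms, so a ring closes. The product `C=C1CN(C)N=C1CC` is a five-membered ring, and the double bond that took no part remains as a methylene group outside the ring.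

Now the forecast, made from the structures alone. The forecaster reasoned that the dipole is a reactive one, but that its partner carries no activating group. It reasoned that the cost of bringing two molecules together is partly paid once they sit in a complex. From this it expected a barrier of middling height above that complex. On the geometry, the forecaster judged the carbon-carbon contact to be the stronger of the two interactions. It therefore expected C5-C1 to be the shorter distance at the saddle point. The nitrogen end was thought to be the weaker and more diffuse nucleophile, so N8-C2 should be the longer distance. The forecaster pictured both distances as still long against their final values, with the three-carbon chain expected to be only beginning to bend. It reasoned that turning two pi bonds into two sigma bonds should release much energy, and it concluded that the transition state should lie early.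

Let us turn to the calculation, starting with the geometry. The reacting atoms form a ring of five atoms at the saddle point, and the path has a single stage. For the carbon-carbon contact, the optimised structure has C5-C1 measuring 2.33 Å at the transition state, against C5-C1 measuring 1.47 Å at the product end of the path. On this distance, the blind forecast of 2.20 Å for C5-C1 at the transition state was 0.13 Å too short, which counts as a hit. The other contact appears with N8-C2 measuring 2.49 Å, and it ends as N8-C2 measuring 1.47 Å at the product end of the path. The blind forecast of 2.60 Å for N8-C2 at the transition state was 0.11 Å too long, which counts as a hit.

Distances are one way of asking how far the bonds have come; bond orders are another. A word on definitions: by bond order is meant the Wiberg bond order in the IAO basis, by charge the IAO charge, at B3LYP-D3(BJ)/def2-SVP. Seen this way, C5-C1 has covered 21% of the way to its product bond order at the transition state, and N8-C2 has covered 19% of the way to its product bond order. For the pair, the two forming bonds have made 20% of their change in bond order on average. As to where the saddle point lies on the path, the blind forecast that the transition state would be early holds: this is an early transition state.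

That leaves your question about the height. Here is the convention for the energies: the level is ωB97M-V/def2-TZVP//B3LYP-D3(BJ)/def2-SVP in the gas phase and the energies are given in free energy (harmonic, 1 M), unless something else is named; a barrier is counted from the complex of the two partners. The ring closure comes with a -68.7 kcal/mol reaction energy in free energy (harmonic, 1 M) between the minima at the two ends of the path at ωB97M-V/def2-TZVP//B3LYP-D3(BJ)/def2-SVP in the gas phase. For the climb itself, the calculation finds a barrier in free energy (harmonic, 1 M) above the complex of the two partners at ωB97M-V/def2-TZVP//B3LYP-D3(BJ)/def2-SVP in the gas phase that comes to 15.1 kcal/mol. Set against that number, the blind forecast of 20.0 kcal/mol for the barrier in free energy (harmonic, 1 M) above the complex of the two partners at ωB97M-V/def2-TZVP//B3LYP-D3(BJ)/def2-SVP in the gas phase was 4.9 kcal/mol too high.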